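In the structures as drawn, `COC[C:7]1=[C:9](C(=O)OC)[C@H:8]2CC[C@@H:3]1[C:6]2=[O:5]>>COC[C:7]1=[CH:3]CC[CH:8]=[C:9]1C(=O)OC.[C-:6]#[O+:5]`, the ketone carbon C6 bridges two ring-junction carbons, C8 and C3. C8 is bonded to C9, which carries the methyl ester group. C3 is bonded to C7, which carries the methoxymethyl group. C7 and C9 share the ring's double bond, and a chain of two methylene groups links C3 to C8 on the remaining side of the ring.

As drawn, from left to right, this step is a cheletropic loss of carbon monoxide from a cyclic ketone to a diene.

Two bonds break, C8-C6 and C3-C6, and C6 leaves with O5 as carbon monoxide. In the ring left behind, C8-C9 and C7-C3 each rise to a double bond, and C9-C7 drops to a single bond, while in the departing carbon monoxide C6-O5 rises to a triple bond. The two breaking bonds stand in different surroundings, one beside the ester-bearing carbon and the other beside the carbon with the ether side chain. Do they stretch to the same length on the way to the saddle point? Does either carry a greater share of the motion across it? How far has the bonding in the ring developed by then, and how high is the climb?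

The optimised reactant has C8-C6 at 1.55 Å at the reactant end of the path and C3-C6 at 1.55 Å. The saddle point shows lengths of 2.06 Å for C8-C6 and 2.18 Å for C3-C6 at the transition state. What is left of each bond at that geometry? Here bond orders are Wiberg bond orders in the IAO basis and charges are IAO charges, at B3LYP-D3(BJ)/def2-SVP. The calculation finds a bond order of 0.42 for C8-C6 at the transition state and a bond order of 0.34 for C3-C6. Measured against the whole path, C8-C6 has made 54% of its change in bond order, and C3-C6 has made 63% of its change in bond order. The two bonds can also be compared in the motion across the saddle point, which has a single imaginary frequency of 473i cm-1: of the stretching of the two breaking bonds in the imaginary mode, C8-C6 makes up 62%.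

Around the ring, the same structure carries a bond order of 1.33 for C8-C9 at the transition state, a bond order of 1.42 for C7-C3 and a bond order of 1.30 for C9-C7. The departing carbonyl unit has a bond order of 2.25 for C6-O5. What becomes of the charge on the bridging carbon? The path takes it from a charge of 0.40 e on C6 at the reactant end of the path to a charge of 0.20 e on C6 at the transition state.

Where does this point lie between reactant and products, and does anything intervene on the way? The transition state is central, and the path runs in one stage.

That leaves the energy of the step. What follows is free energy (harmonic, 1 M) at ωB97M-V/def2-TZVP on geometries from B3LYP-D3(BJ)/def2-SVP in the gas phase, with each barrier counted from the minimum at the reactant end of the path, wherever nothing else is named. For this loss of carbon monoxide the calculation gives a barrier of 35.3 kcal/mol in free energy (harmonic, 1 M) above the minimum at the reactant end of the path at ωB97M-V/def2-TZVP//B3LYP-D3(BJ)/def2-SVP in the gas phase. Where the step ends is stated by a reaction energy that comes to 0.4 kcal/mol in free energy (harmonic, 1 M) between the minima at the two ends of the path at ωB97M-V/def2-TZVP//B3LYP-D3(BJ)/def2-SVP in the gas phase.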